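A: The forecaster had the drawn structures, the bonds that change and the question asked, and it saw no number of the calculation.

B: What is drawn?

A: `c1cc(Cl)ncc1COc1cc(OC[C@H]2CCCN2C)cn[c:1]1[Cl:6].c1[c:9]([O-:5])cccc1>>[c:9]1([O:5][c:1]2c(cc(OC[C@@H]3N(CCC3)C)cn2)OCc2ccc(nc2)Cl)ccccc1.[Cl-:6]`

B: Read it for me.

A: C1 bears Cl6 and is bonded to the ring nitrogen. O5 is the negatively charged oxygen of the phenoxide, and it is bonded to C9. C1-O5 forms and C1-Cl6 breaks.

A: What happens here is an attack of an anion at a halogen-bearing aromatic carbon.

B: What did the forecaster make of the ring?

A: It reasoned that the ring nitrogen would activate C1 by taking up negative charge. The forecaster judged the substrate only modestly activated, with no nitro or cyano group to help.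

B: And the phenoxide?

A: The forecaster reasoned that phenoxide would be a weak, delocalised nucleophile and would give up much of that delocalisation on attack. It expected a transition state fairly late for C1-O5. That bond should be partly formed there, well short of a van der Waals contact and longer than the final ether bond. It expected C1-Cl6 to be stretched, with C1 pyramidalising and chloride beginning to depart.

B: And the height of the barrier?

A: The forecaster argued that anions should react easily. It reasoned that the bound partners would be a real sink, and that part of their binding would have to be given up at the transition state.

B: Now the calculation. What stands behind its numbers?

A: The neural network potential OrbMol v2 provided the geometries and energies. Gas-phase free energy (low modes after Grimme, at 298 K and 1 atm) is meant, counted from the complex of the two partners, unless noted.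

B: How high is the climb?

A: The calculation arrives at a 24.1 kcal/mol barrier. The blind forecast of 23.0 kcal/mol for the barrier came out 1.1 kcal/mol too low. The path began from one initial conformer.

B: And the step as a whole?

A: It comes with a -17.8 kcal/mol reaction energy between the minima at either end, with the products still together as one complex.

B: What do the bonds look like at the saddle point?

A: The charges and the Wiberg bond orders come from GFN2-xTB. The two bonds at C1 show a bond order of 0.68 for C1-O5 at the transition state and a bond order of 0.81 for C1-Cl6. On the phenoxide side there is a bond order of 1.13 for C9-O5.

B: And the charges of the two partners?

A: The substrate has taken up charge at the saddle point, and the phenoxide has given up charge at the saddle point.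

B: Now the lengths, with the new bond to O5.

A: The optimised structures have C1-O5 of length 1.37 Å at the path's product end and a C1-O5 distance of 1.62 Å at the saddle. The forecast of 1.87 Å for C1-O5 proved 0.25 Å too long.

B: And the bond to chlorine?

A: Here the computed values are a C1-Cl6 distance of 1.74 Å at the reactant end of the path and a C1-Cl6 distance of 1.86 Å in the transition structure. The guess of 2.12 Å for C1-Cl6 turned out 0.26 Å too long. The potential was trained to match ωB97M-V in def2-TZVPD. The energy of the saddle point was lowered by three tenths of a kcal/mol, a correction fitted to DFT on like steps.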